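A: Start with the chain as drawn, `O[CH2:5][CH2:8][CH2:9][CH:4]=[O:7]`. C5 carries the hydroxyl group and is joined to C8. C8 is joined to C9, and C9 to the aldehyde carbon C4, which bears H4 and the carbonyl oxygen O7.

B: And the products?

A: Three molecules: `[C-:4]#[O+:7]`, `[CH3:5]O` and `[CH2:9]=[CH2:8]`. C5-H4 forms. C4-H4 breaks, C5-C8 breaks and C9-C4 breaks. C8-C9 rises to a double bond, and C4-O7 rises to a triple bond as C4 and O7 leave as carbon monoxide.

B: So H4 crosses from one end of the chain to the other. Which atoms close the loop at the transition state?

A: H4, C4, C9, C8 and C5, a ring of five. O7 stands outside that ring.

B: What would one expect from the structures alone?

A: The forecaster reasoned that much bonding is given up at the saddle point against one new bond. It thought that the hydroxyl group on C5 and the oxygen O7 would help somewhat. It still expected a barrier above those of ordinary retro-ene steps.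

B: And the sequence?

A: The forecaster argued that H4 could move to C5 only once C5 had started to let go of C8. C5-C8 should therefore change before C5-H4. The forecaster expected that the path would run in two stages, and that carbon-carbon stretching would come before hydrogen transfer.

B: Where did it put the saddle point?

A: The forecaster assumed an endothermic release of three fragments, so the transition state should be late.

B: Then to the calculation. Conventions, please.

A: On the energies, barriers are counted from the minimum at the reactant end of the path; unless something else is named they are given in electronic energy, in the gas phase, at B3LYP-D3(BJ)/def2-SVP. On the bonding, by bond order is meant the Wiberg bond order in the IAO basis, by charge the IAO charge.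

B: Where do the four chain bonds stand at the start of the stretch in which they change?

A: Look at the distance from H4 to C5 and at the chain bond next to the hydroxyl carbon: 2% into the stretch of the path in which the bonds change, the electronic energy at B3LYP-D3(BJ)/def2-SVP in the gas phase stands at 47.7 kcal/mol above the minimum at the reactant end of the path; C5-H4 is 2.23 Å long (bond order 0.01), C4-H4 is 1.12 Å long (0.89), C5-C8 is 2.14 Å long (0.83), C9-C4 is 1.53 Å long (0.97).

B: Next I want the top of the path. What should I watch there?

A: The position of H4 between its two carbons, and the two carbon-carbon bonds on either side of the ethylene unit. At the summit, 42% into that stretch the energy stands at 88.5 kcal/mol; C5-H4 is 1.45 Å long (bond order 0.37), C4-H4 is 1.28 Å long (0.56), C5-C8 is 2.51 Å long (0.34), C9-C4 is 1.74 Å long (0.67).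

B: Is that point the transition state?

A: Yes, the transition state comes at 42% of the stretch of the path in which the bonds change.

B: How do the three breaking bonds compare there?

A: Within the ring, at the transition state, C4-H4 is less advanced than C5-C8, and at the transition state, C9-C4 is less advanced than C5-C8. For the two bonds at the aldehyde carbon, at the transition state, C4-H4 and C9-C4 are about equally far along.

B: What does that say on the position of the saddle point?

A: The blind forecast that the transition state would be late does not hold: judged by how far the bond changes have come, the transition state is central.

B: And the number of stages?

A: As for the shape of the path, the forecast that the path would run in two stages does not hold: along the path the bonds change in one stage.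

B: The sequence of C5-C8 and C5-H4?

A: Each bond has its own midpoint: C5-C8 reaches half of its change at 36% of the stretch of the path in which the bonds change, while C5-H4 reaches half of its change at 45% of that stretch. On the sequence itself, the blind forecast that C5-C8 would change before C5-H4 along the path has the numbers leaning in its favour: they put C5-C8 ahead, though not by enough on every measure for a firm call.

B: That leaves the height. What is the climb?

A: The path's own summit corresponds to an 88.5 kcal/mol barrier in electronic energy above the minimum at the reactant end of the path at B3LYP-D3(BJ)/def2-SVP in the gas phase. A single-point energy on the same geometries yields a 96.9 kcal/mol barrier in electronic energy above the minimum at the reactant end of the path at ωB97M-V/def2-TZVP//B3LYP-D3(BJ)/def2-SVP in the gas phase.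

B: And against the estimate made from the structures?

A: Concerning the height, the blind forecast of 76.0 kcal/mol for the barrier in electronic energy above the minimum at the reactant end of the path at B3LYP-D3(BJ)/def2-SVP in the gas phase lies 12.5 kcal/mol under the calculated value.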